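`CCOC(=O)/[C:1](=[CH:6]\COC[CH:9]=[CH2:7])[CH:3]=[CH2:2]`

How high is the barrier for this step, and how much does that number depend on the level of theory I choose?

The bonds to be made are C6-C9 and C2-C7, and the reaction as drawn is `CCOC(=O)/[C:1](=[CH:6]\COC[CH:9]=[CH2:7])[CH:3]=[CH2:2]>>CCOC(=O)[C:1]1=[CH:3][CH2:2][CH2:7][C@@H:9]2COC[C@@H:6]21`. Nothing breaks outright: C6-C1, C3-C2 and C9-C7 each drop to a single bond, and C1-C3 rises to a double bond. Look at how the reactant is laid out. C6, C1, C3 and C2 make a chain of four carbons with two double bonds, and the ester group sits on C1. C9 and C7 carry the third double bond, and C9 is tied back to C6 through two methylene groups with an oxygen atom between them.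

The step drawn here, read from left to right, is an intramolecular Diels-Alder reaction.

The product as drawn has a six-membered ring of carbon atoms fused to a five-membered ring that holds the oxygen atom. At the saddle point the ring fusion is cis.

Now to your question. The saddle point and the minima on both sides were optimised at B3LYP-D3(BJ)/def2-SVP, and every other level here is a single point on those geometries. What does going to each other level do to the barrier of this one saddle point? And what is the barrier at each of them? Here the level is B3LYP-D3(BJ)/def2-SVP in the gas phase, energies are told in electronic energy and a barrier is measured from the reactant at its lowest located minimum, save where something else is named.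

Two of the other levels share a basis set, and they come as a pair. In electronic energy in the gas phase, the change from B3LYP-D3(BJ)/def2-SVP to B3LYP/6-31G(d)//B3LYP-D3(BJ)/def2-SVP raises the barrier, counted from the reactant at its lowest located minimum, by 7.2 kcal/mol. For its partner, in electronic energy in the gas phase, the change from B3LYP-D3(BJ)/def2-SVP to B3LYP-D3(BJ)/6-31G(d)//B3LYP-D3(BJ)/def2-SVP moves the barrier, counted from the reactant at its lowest located minimum, by 0.4 kcal/mol: the two values count as about the same.

Three levels remain, each with a functional of its own. In electronic energy in the gas phase, the change from B3LYP-D3(BJ)/def2-SVP to M06-2X/6-311+G(d,p)//B3LYP-D3(BJ)/def2-SVP raises the barrier, counted from the reactant at its lowest located minimum, by 3.9 kcal/mol. For the next one, in electronic energy in the gas phase, the change from B3LYP-D3(BJ)/def2-SVP to PBE0-D3(BJ)/def2-SVP//B3LYP-D3(BJ)/def2-SVP lowers the barrier, counted from the reactant at its lowest located minimum, by 2.0 kcal/mol. For the remaining one, in electronic energy in the gas phase, the change from B3LYP-D3(BJ)/def2-SVP to ωB97X-D/6-311+G(d,p)//B3LYP-D3(BJ)/def2-SVP raises the barrier, counted from the reactant at its lowest located minimum, by 5.7 kcal/mol.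

Now the barriers themselves, in that same order of levels. With the saddle point and the minima on both sides kept as optimised at B3LYP-D3(BJ)/def2-SVP, the barrier in electronic energy above the reactant at its lowest located minimum in the gas phase comes to 17.4 kcal/mol at B3LYP-D3(BJ)/def2-SVP, 24.6 kcal/mol at B3LYP/6-31G(d), 17.0 kcal/mol at B3LYP-D3(BJ)/6-31G(d), 21.3 kcal/mol at M06-2X/6-311+G(d,p), 15.4 kcal/mol at PBE0-D3(BJ)/def2-SVP and 23.1 kcal/mol at ωB97X-D/6-311+G(d,p).

The reaction energies come in the same order. From the geometry's own level, the step comes with a reaction energy of -44.2 kcal/mol in electronic energy between the reactant and the product, each at its lowest located minimum at B3LYP-D3(BJ)/def2-SVP in the gas phase. Then come a reaction energy of -40.8 kcal/mol in electronic energy between the reactant and the product, each at its lowest located minimum at B3LYP/6-31G(d)//B3LYP-D3(BJ)/def2-SVP in the gas phase and a reaction energy of -44.8 kcal/mol in electronic energy between the reactant and the product, each at its lowest located minimum at B3LYP-D3(BJ)/6-31G(d)//B3LYP-D3(BJ)/def2-SVP in the gas phase. The three remaining levels give a reaction energy of -45.5 kcal/mol in electronic energy between the reactant and the product, each at its lowest located minimum at M06-2X/6-311+G(d,p)//B3LYP-D3(BJ)/def2-SVP in the gas phase, then a reaction energy of -55.0 kcal/mol in electronic energy between the reactant and the product, each at its lowest located minimum at PBE0-D3(BJ)/def2-SVP//B3LYP-D3(BJ)/def2-SVP in the gas phase. The list closes with a reaction energy of -47.9 kcal/mol in electronic energy between the reactant and the product, each at its lowest located minimum at ωB97X-D/6-311+G(d,p)//B3LYP-D3(BJ)/def2-SVP in the gas phase.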